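`[Rh+2:2]<-1<-2<-3<-4([O:3]C(C(C)(C)C)=[O:5])(<-[n:6]5c(O)nc(cc5-c5[cH:4]c6cc(Br)ccc6o5)-c5sccc5)<-[c]5([c]1(C)[c]2(C)[c]4(C)[c-]53C)C`

The bromine on the benzofuran stays where it is. The thiophene ring stays too, and the hydroxyl beside N6, and N6 keeps its place on Rh2. I am left with a handful of atoms around the metal. Here is the step: `[Rh+2:2]<-1<-2<-3<-4([O:3]C(C(C)(C)C)=[O:5])(<-[n:6]5c(O)nc(cc5-c5[cH:4]c6cc(Br)ccc6o5)-c5sccc5)<-[c]5([c]1(C)[c]2(C)[c]4(C)[c-]53C)C>>[Rh+2:2]<-1<-2<-3<-4<-5(<-[O:3]=C(C(C)(C)C)[OH:5])([c:4]6c(-c7[n:6]5c(nc(-c5sccc5)c7)O)oc5c6cc(Br)cc5)<-[c]5(C)[c]4(C)[c-]3([c]2(C)[c]51C)C`. As drawn, the step is a metalation of an aromatic carbon by rhodium, with the proton passed to a bound carboxylate. I want every number from a single place. Both energies and geometries were obtained with OrbMol v2, a neural network potential. I start at the metal. In the starting complex Rh2 holds pentamethylcyclopentadienyl and pivalate. The pivalate sits on Rh2 through O3, and O5 is its other oxygen. The benzofuran hangs on the pyrimidine carbon beside N6, and C4 is the furan carbon next door. At the start C4 is within reach of Rh2, a contact that is not drawn. By the drawing, Rh2-C4 and H4-O5 form, and C4-H4 breaks. The pivalate ends as pivalic acid, still on Rh2 through O3, and a new ring joins Rh2, N6 and C4. The whole is a cation with one charge, computed without a counterion. The other steps of the cycle were not computed.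

The forecaster saw a note on the starting form, the drawing and the kind of step, and no number, and judged that with C4 already side-on to the metal the costly pre-organisation, including displacement of the second carboxylate arm, was largely paid before the start. It took O5 for a fairly strong base, especially in a cation in the gas phase (a mistake as to the positive charge, which makes O5 less basic), and left only the concerted passage of H4 from C4 to O5 as the metal-carbon bond tightened. It reasoned that C4, the nucleophilic carbon of an electron-rich benzofuran, favoured this electrophilic, carboxylate-assisted step and kept the barrier modest. It saw features pushing the other way: the hydroxyl beside N6 might hydrogen-bond to the pivalate in the starting minimum, and the furan ring splayed its outer angles, which left the new metal ring with some strain. The methyl groups, it judged, crowded the pivalate but changed little. It thought the strong metal-aryl bond and the acid kept on the metal through O3 would offset the lost carbon-hydrogen bond and the weaker oxygen donor, which put the step slightly downhill. It pictured a fairly central saddle, with the metal-carbon bond almost formed and the carbon-hydrogen bond well stretched.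

Now I turn to the calculation. OrbMol v2 approximates ωB97M-V/def2-TZVPD; a small network trained at this level on similar steps corrected its electronic energies. I take the energies first. Gas-phase electronic energy is meant, counted from the starting minimum. The path runs over a saddle point 10.2 kcal/mol above the start. The barrier is that of a single initial conformer. I set that beside the forecast. For the barrier the guess was 13.0 kcal/mol, 2.8 kcal/mol too high. The barrier starts from the form with a free carboxylate arm, not from the chelate. Where does the step end? The second minimum sits 5.0 kcal/mol below the first. The guess of -1.5 kcal/mol for end minus start came out 3.5 kcal/mol too high. The product form then faces an activation barrier of 15.2 kcal/mol for the way back. I note the bookkeeping. Zero-point energy is missing from the electronic energies, and a hydrogen moves in this step. Now the geometry, bond by bond. I begin with the forming bond. Rh2-C4 passes from 2.57 Å in the reactant form to 2.24 Å at the saddle and to 2.05 Å in the product form. On Rh2-C4 in the transition structure the forecaster offered 2.21 Å, which is 0.03 Å too short. I follow the carbon and its hydrogen. C4-H4 runs from 1.08 Å in the reactant form to 1.33 Å at the saddle point. For C4-H4 at the transition state the forecast came to 1.36 Å, 0.03 Å too long. Where has H4 gone? H4-O5 is 1.29 Å at the saddle and 0.98 Å in the product form. I check the line of transfer. At the saddle point the angle C4-H4-O5 comes to 170°. The pivalate moves as well. Rh2-O3 passes from 2.05 Å through 2.09 Å in the transition state to 2.17 Å. Last I look around the metal. The angle O3-Rh2-C4 is 97° in the transition state.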